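Let us put the reaction on the board as drawn: `Cl[C:1]1=[CH:9][CH:2]=[CH:7]C1.C=C[CH:6]=[O:3]>>C=C[C@@H:6]1[C@H:7]2C[C@:1](Cl)([CH:9]=[CH:2]2)[O:3]1`.

Which has come furthest at the transition state: the carbon-carbon bond from the unsubstituted diene end to the aldehyde carbon, or the carbon-oxygen bond from the chlorine-bearing ring carbon to the carbonyl oxygen?

We have a five-membered ring diene bearing chlorine, `Cl[C:1]1=[CH:9][CH:2]=[CH:7]C1`, and an aldehyde with a vinyl group, `C=C[CH:6]=[O:3]`. Two bonds form: C7-C6 and C1-O3. The product is the oxygen-bridged bicycle `C=C[C@@H:6]1[C@H:7]2C[C@:1](Cl)([CH:9]=[CH:2]2)[O:3]1`.

For these two molecules, the reactant end of the path is one complex in which the two partners lie side by side.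

Bond by bond, the Wiberg order (IAO basis, at B3LYP-D3(BJ)/def2-SVP) at the reactant end of the path, then at the transition state, then at the product end: C7-C6 0.00, 0.51, 0.94; C1-O3 0.00, 0.36, 0.92; C2-C9 1.12, 1.50, 1.89; C7-C2 1.81, 1.30, 1.01; C9-C1 1.75, 1.33, 0.99; C6-O3 1.86, 1.36, 0.93.

For our two new bonds to the carbonyl group, among the bonds that form or break the one furthest along at the transition state is C7-C6, which forms, at 54% of its change in bond order; the one least far along is C1-O3, which forms, at 39%.

A synchronicity of 1 would mean that the bonds that form or break (C7-C6 and C1-O3) have all gone through the same share of their change in bond order at the transition state; it is 0.84, and the bonds that only change their order are not counted in it.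

In e, and once more in the order reactant end of the path, transition state, product end, the labelled atoms bear these IAO charges, at B3LYP-D3(BJ)/def2-SVP: C7 -0.14, -0.14, -0.12; C2 -0.15, -0.10, -0.14; C9 -0.17, -0.17, -0.16; C1 -0.02, 0.12, 0.22; C6 0.26, 0.14, 0.09; O3 -0.39, -0.47, -0.40.

C6 is the aldehyde carbon, joined to the vinyl group and double-bonded to O3 in the drawing, and among the labelled atoms C6 has become more negative by 0.12 e on the way to the transition state, more than any other.

C1 is the ring carbon that holds the chlorine, with the ring methylene on one side and the diene carbon C9 on the other; on the way to the transition state C1 has become more positive by 0.14 e: the largest such shift among the labelled atoms.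

Added up over the changing bonds that end at one atom, the Wiberg orders at the reactant end of the path, at the transition state and at the product end come to: C6 (C7-C6 and C6-O3): 1.86, 1.87, 1.87, the same within 0.10 at all three; C1 (C1-O3 and C9-C1): 1.75, 1.69, 1.91, at the transition state neither lowest nor highest by as much as 0.10.

For the endo transition state, with its ring of six reacting atoms, we get a barrier in electronic energy above the separated molecules at ωB97M-V/def2-TZVP//B3LYP-D3(BJ)/def2-SVP in the gas phase that comes to 21.2 kcal/mol.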